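Looking at `C[C:7](C)([C:2]#[CH:8])[O:9][S@@:3](=O)c1ccc([N+](=O)[O-])cc1>>C[C:7](C)=[C:2]=[CH:8][S:3](=O)(c1ccc([N+](=O)[O-])cc1)=[O:9]`, which bonds change, and how high is the barrier of this step?

C8-S3 has to be made and C7-O9 has to be broken. As drawn, from left to right, this step is a [2,3] rearrangement of a propargyl sulfinate to an allenyl sulfone.

In the reactant, C7 is a tertiary carbon: it carries two methyl groups, O9 and C2. C2 is the inner carbon of a terminal alkyne, triply bonded to C8, and C8 carries the alkyne's one hydrogen. O9 links C7 to S3, a sulfur with three neighbours as drawn: O9, a further oxygen joined by a double bond, and a benzene ring with a nitro group para to S3. S3 is a stereocentre in the reactant as drawn.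

The bond to be made and the bond to be broken lie at opposite ends of the three-carbon chain of C8, C2 and C7. At the saddle point, the reacting atoms C8, C2, C7, O9 and S3 form a ring of five atoms.

In the product, C8-S3 is the new bond, and C8 bears S3 and its hydrogen. C2-C7 rises to a double bond, and C8-C2 is drawn as a double bond where the reactant has a triple bond, so C2 stands between two double bonds. C7 now bears its two methyl groups and C2 alone. O9-S3 rises to a double bond, so S3 bears two doubly bonded oxygens, the benzene ring and C8, and the stereocentre at S3 is gone.

Both barriers are electronic energies in the gas phase, counted from the reactant at its lowest located minimum, on geometries from B3LYP-D3(BJ)/def2-SVP. This step's barrier is 29.7 kcal/mol at B3LYP-D3(BJ)/def2-SVP and 23.1 kcal/mol at B3LYP-D3(BJ)/def2-TZVP: it moves by -6.6 kcal/mol. The median move among 85 steps of its class computed alike is -6.2 kcal/mol; between -7.2 kcal/mol and -5.6 kcal/mol fall eight of ten moves: this step lies inside that span. Take what B3LYP-D3(BJ)/def2-SVP gives for the barrier of a next step computed alike, add the class's median, and the result estimates the B3LYP-D3(BJ)/def2-TZVP barrier within an allowance of 1.0 kcal/mol: the sum lay that near in eight of ten or more of the steps counted. If nothing is added, this step's barrier at B3LYP-D3(BJ)/def2-SVP is 6.6 kcal/mol off the one at B3LYP-D3(BJ)/def2-TZVP; the sum comes to 23.5 kcal/mol with the median, 0.4 kcal/mol away: within the allowance. This step is one of the 85 steps counted.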